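Start with what is drawn. The reactant `N#CO[C@@H:9]([CH:13]=[CH2:3])[O:4][c:11]1[cH:5][cH:10][cH:12][cH:8][cH:2]1` is a phenyl ether whose oxygen O4 is joined to C9. That carbon carries three further things: a hydrogen, the oxygen of a cyanate group, and the vinyl group made of C13 and the methylene end C3. On the other side O4 sits on ring carbon C11, whose neighbour C5 bears a hydrogen. The product `N#CO/[CH:9]=[CH:13]/[CH2:3][C@H:5]1[C:11](=[O:4])[CH:2]=[CH:8][CH:12]=[CH:10]1` has the three-carbon chain attached to the ring through C3. So C5-C3 forms and O4-C9 breaks. C11-O4 rises to a double bond, C9-C13 rises to a double bond, and C13-C3 drops to a single bond. The ring is drawn as a cyclohexadienone, with the cyanate group now on an alkene carbon. The six atoms C3, C13, C9, O4, C11 and C5 make up the loop in which all this happens, and the shape of the transition state is a chair.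

What would one expect from these structures alone? The forecaster reasoned that C9, with its second oxygen, could take up positive character as O4-C9 stretches, and that the cyanate oxygen would support it. It reasoned that bond breaking should therefore run ahead of bond making, and that the barrier should come down for the same cause. The forecaster argued that the ring pays a price in the product, so the transition state should not sit near the reactant end; its guess was a central one. It weighed that ring price against the help expected at C9 to reach its guess for the height of the barrier. The forecaster thought that breaking and making are tied through the same loop of six atoms, so the path should have a single transition state and no intermediate.

Now the path itself, from the reactant end. Two conventions come in here: what follows is electronic energy at B3LYP-D3(BJ)/def2-SVP in the gas phase wherever nothing else is named, with each barrier counted from the minimum at the reactant end of the path, and bond orders are Wiberg bond orders in the IAO basis. The thing to look at near the start is how the methylene end C3 stands to the ring carbon C5, and what the ether bond looks like there: 3% into the stretch of the path in which the bonds change, the electronic energy at B3LYP-D3(BJ)/def2-SVP in the gas phase stands at 9.7 kcal/mol above the minimum at the reactant end of the path; C5-C3 is 2.92 Å long (bond order 0.01), O4-C9 is 1.43 Å long (0.93).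

From here the questions are how high the top is and where it lies. At the top the calculation finds a 36.8 kcal/mol barrier in electronic energy above the minimum at the reactant end of the path at B3LYP-D3(BJ)/def2-SVP in the gas phase. Energies on the same geometries at the second method give a 43.8 kcal/mol barrier in electronic energy above the minimum at the reactant end of the path at ωB97M-V/def2-TZVP//B3LYP-D3(BJ)/def2-SVP in the gas phase. On the height, the blind forecast of 27.0 kcal/mol for the barrier in electronic energy above the minimum at the reactant end of the path at B3LYP-D3(BJ)/def2-SVP in the gas phase was 9.8 kcal/mol too low.

Where along the bond changes does this top lie? The blind forecast that the transition state would be central holds: judged by how far the bond changes have come, the transition state is central.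

Which of the two bonds moves when? As for the sequence, the forecast that O4-C9 would change before C5-C3 along the path holds: along the path C5-C3 lags behind O4-C9.

Is there a resting place anywhere between the two ends? The forecast that the path would run in one stage holds: the path runs in one stage.

What remains is the product end, where the same two distances are worth reading again, now with the chain on the ring: 98% into the stretch of the path in which the bonds change, the electronic energy at B3LYP-D3(BJ)/def2-SVP in the gas phase stands at 24.6 kcal/mol above the minimum at the reactant end of the path; C5-C3 is 1.64 Å long (bond order 0.87), O4-C9 is 2.43 Å long (0.04).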